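In the ylide `[CH2:6]=[N+:2]([CH2-:7])C`, N2 carries a methyl group and is bonded to the two methylene ends C6 and C7. In the alkene `[CH2:8]=[CH:9]OC`, a methoxy group sits on C9, and C8 is a bare methylene end. The reaction as drawn is `C[N+:2](=[CH2:6])[CH2-:7].CO[CH:9]=[CH2:8]>>CO[C@H:9]1[CH2:7][N:2](C)[CH2:6][CH2:8]1`. The new bond C6-C8 forms and the new bond C7-C9 forms, so a ring of five atoms closes with the methoxy group on C9 and the methyl group on N2. In the drawing, C6-N2 drops to a single bond and C8-C9 drops to a single bond. The step drawn here, read from left to right, is a 1,3-dipolar cycloaddition of an azomethine ylide to an alkene.

The forecaster reasoned that an ylide with no stabilizing groups on its end carbons would be very reactive. It reasoned that the methoxy group would make the alkene a poor electrophile. The forecaster judged that the reactivity of the ylide would count for more than the poor partner. The forecaster reasoned that two pi bonds would give way to two new carbon-carbon sigma bonds in a five-membered ring, and it expected a strongly exothermic step. It thought that the unstabilized ylide would lose little on giving up its pi system.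

Here the level is ωB97M-V/def2-TZVP//B3LYP-D3(BJ)/def2-SVP in the gas phase, energies are told in electronic energy and a barrier is measured from the separated molecules, save where something else is named. The calculation finds for the endo transition state a barrier that comes to 2.8 kcal/mol in electronic energy above the separated molecules at ωB97M-V/def2-TZVP//B3LYP-D3(BJ)/def2-SVP in the gas phase. The blind forecast of 10.0 kcal/mol for the barrier in electronic energy above the separated molecules at ωB97M-V/def2-TZVP//B3LYP-D3(BJ)/def2-SVP in the gas phase came out 7.2 kcal/mol too high.

The first correction is zero-point energy, which brings a barrier that comes to 4.4 kcal/mol in electronic energy with zero-point energy above the separated molecules at ωB97M-V/def2-TZVP//B3LYP-D3(BJ)/def2-SVP in the gas phase. Enthalpy comes next, with a barrier that comes to 3.6 kcal/mol in enthalpy above the separated molecules at ωB97M-V/def2-TZVP//B3LYP-D3(BJ)/def2-SVP in the gas phase. Free energy is the following kind, and it yields a barrier that comes to 16.8 kcal/mol in free energy (harmonic, 1 atm) above the separated molecules at ωB97M-V/def2-TZVP//B3LYP-D3(BJ)/def2-SVP in the gas phase. The treatment of low modes after Grimme gives each vibration an entropy between that of a harmonic oscillator and that of a free rotor, closer to the rotor the softer the vibration, while zero-point energy and enthalpy stay harmonic. That treatment gives a barrier that comes to 17.0 kcal/mol in free energy (low modes after Grimme, 1 atm) above the separated molecules at ωB97M-V/def2-TZVP//B3LYP-D3(BJ)/def2-SVP in the gas phase. A change of standard state leads to a barrier that comes to 14.9 kcal/mol in free energy (harmonic, 1 M) above the separated molecules at ωB97M-V/def2-TZVP//B3LYP-D3(BJ)/def2-SVP in the gas phase. With the low-mode treatment in this standard state, the calculation arrives at a barrier that comes to 15.1 kcal/mol in free energy (low modes after Grimme, 1 M) above the separated molecules at ωB97M-V/def2-TZVP//B3LYP-D3(BJ)/def2-SVP in the gas phase.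

Past the saddle point, the step leads to the ring `CO[C@@H]1CCN(C)C1`. The step shows a reaction energy that comes to -70.2 kcal/mol in electronic energy between the separate, relaxed molecules of the two sides at ωB97M-V/def2-TZVP//B3LYP-D3(BJ)/def2-SVP in the gas phase. The blind forecast of -55.0 kcal/mol for the reaction energy in electronic energy between the separate, relaxed molecules of the two sides at ωB97M-V/def2-TZVP//B3LYP-D3(BJ)/def2-SVP in the gas phase came out 15.2 kcal/mol too high. The path shows a reaction energy that comes to -64.8 kcal/mol in electronic energy between the minima at the two ends of the path at ωB97M-V/def2-TZVP//B3LYP-D3(BJ)/def2-SVP in the gas phase. The path also shows a reaction energy that comes to -58.1 kcal/mol in electronic energy between the minima at the two ends of the path at B3LYP-D3(BJ)/def2-SVP in the gas phase.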